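What has to happen for `C[C@@:2]1(c2cccc(C#N)c2)[CH2:9][C:8](=O)[O:3]1>>C[C:2](c1cccc(C#N)c1)=[O:3].O=[C:8]=[CH2:9]` to go, and how high is its barrier?

Two bonds have to break, C9-C2 and O3-C8, and two bonds among the same four atoms, C9-C8 and C2-O3, have to gain double-bond character. As drawn, from left to right, this step is a [2+2] cycloreversion of a beta-lactone to a ketene and a carbonyl compound.

Start with the reactant. Its four-membered ring runs C2, C9, C8, O3 and back to C2. C2 carries no hydrogen: outside the ring it bears a methyl group and a phenyl ring, and that phenyl ring has a cyano group meta to its point of attachment. With four different substituents, C2 is a stereocentre, and the drawing gives it one definite configuration. C9 is a methylene carbon with two hydrogens, and it links C2 to the carbonyl carbon C8. C8 carries its carbonyl oxygen outside the ring and is also bonded to the ring oxygen O3, which makes the ring a cyclic ester. O3 links C8 to C2.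

Cutting the two bonds divides the ring into two fragments of two ring atoms each. One fragment is a ketone: O3 is now its carbonyl oxygen, and C2 bears the methyl group and the phenyl ring and is a stereocentre no longer. The other fragment is ketene: C9 keeps its two hydrogens as a terminal methylene carbon, and C8 is now the central carbon, bonded to C9 and to the carbonyl oxygen it already carried.

Gas phase, electronic energies, barriers from the reactant at its lowest located minimum; the geometries come from B3LYP-D3(BJ)/def2-SVP. The barrier of this step: 53.2 kcal/mol at M06-2X/def2-TZVP; 54.4 kcal/mol at ωB97M-V/def2-TZVP; the move, +1.2 kcal/mol. In its class, 161 steps computed alike, the same change comes to +0.7 kcal/mol in the median and to between +0.1 kcal/mol and +1.6 kcal/mol in eight of ten: this step lies inside that span. A next step of this class computed alike: its barrier at M06-2X/def2-TZVP plus the class's median, give or take 0.9 kcal/mol, is what to expect at ωB97M-V/def2-TZVP: it held in eight of ten or more of these steps. For this step the sum is 53.9 kcal/mol and the barrier at ωB97M-V/def2-TZVP 54.4 kcal/mol: 0.5 kcal/mol apart, within the allowance.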